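The drawing `O=C[C@H]1[C@H](c2ccco2)[C@H:2]2[C:1](=O)[O:3][C@@H:7]1[CH:8]=[CH:5]2>>O=[C:1]=[O:3].O=C[C@H]1[C@H](c2ccco2)[CH:2]=[CH:5][CH:8]=[CH:7]1` places a furan ring and a formyl group next to the reacting atoms. The furan ring sits on the saturated carbon bonded to C2, attached through the furan carbon next to its oxygen. The formyl group sits on the saturated carbon bonded to C7, and these two substituted carbons are bonded to each other. The reactant is a cyclic ester: C2 carries the carbonyl carbon C1, C1 is bonded to the ester oxygen O3, and O3 is bonded to C7. C2 and C7 each carry one hydrogen. A second link between them runs through C5 and C8, which share a carbon-carbon double bond, with C5 on C2 and C8 on C7. In the step drawn, C2-C1 breaks and C7-O3 breaks, and O3-C1 rises to a double bond: C1, O3 and the carbonyl oxygen leave as carbon dioxide. In the carbon ring, C2-C5 rises to a double bond, C8-C7 rises to a double bond and C5-C8 drops to a single bond, which leaves a diene running from C2 to C7. A card (the numbers of one class's reactions, counted together) of this reaction's class rests on 34 reactions that we have computed ourselves; each is, as drawn, a retro-Diels-Alder loss of carbon dioxide from the bicyclic adduct of a 2-pyrone and an alkene; without exception they start from the adduct of 2-pyrone and an (E)-1,2-disubstituted alkene. The level is ωB97M-V/def2-TZVP//B3LYP-D3(BJ)/def2-SVP in the gas phase, the energies are electronic, and a barrier counts from the minimum at the reactant end of the path. On the card the middle eight tenths of the barriers run from 38.1 kcal/mol to 40.4 kcal/mol, around a median of 39.5 kcal/mol. Estimating each member by the median of all the others gives a mean absolute error of 0.8 kcal/mol, and 94% of the members come out within two kcal/mol. The other members' median gives this reaction 39.5 kcal/mol. Calculated, this reaction's barrier is 38.9 kcal/mol. The range of eight in ten of the card's barriers has this one inside it. The estimate is 0.6 kcal/mol too high; this miss is smaller than the card's mean error, 0.8 kcal/mol. At the saddle point, for C2-C1 the card's middle eight tenths run from 1.77 Å to 1.81 Å, the card's estimate is 1.79 Å, the calculated length 1.76 Å; for C7-O3 the card's middle eight tenths run from 2.15 Å to 2.21 Å, the card's estimate is 2.18 Å, the calculated length 2.20 Å.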